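The bonds to be made and broken carry their atom labels in the reaction as drawn, `C[C:1](=O)[C@@H:8](N)[CH2:2][OH:5]>>N[CH:8]=[CH2:2].C[C:1](=O)[OH:5]`. A carbon-oxygen bond forms, a carbon-carbon bond breaks, a carbon-oxygen bond breaks and a carbon-carbon single bond becomes a double bond: this pattern the step shares with the other members of its class, steps that start from one molecule, all from two public data sets, all recomputed alike. Of a structure only the changing bonds, and which of them have an atom in common, decide on membership; 10 non-hydrogen atoms is the largest member's size. The reactant `C[C:1](=O)[C@@H:8](N)[CH2:2][OH:5]` is an open-chain ketone with four carbons in a row and with an amino group and a hydroxyl group on neighbouring carbons. C1 is the carbonyl carbon, and it bears a methyl group and the carbonyl oxygen. Its third neighbour is C8, the one stereocentre of the molecule, which bears the amino group and one hydrogen. C8 is also bonded to C2, a methylene carbon, and C2 carries the hydroxyl oxygen O5 with its hydrogen. In the reactant, O5 and C1 are linked only through C2 and C8. In this step C1-O5 forms, C8-C1 breaks, C2-O5 breaks, and C8-C2 rises to a double bond. At the saddle point the reacting atoms form a ring of four atoms. One molecule gives two products: the enamine `C=CN`, with the amino group now on an alkene carbon that is no stereocentre, and acetic acid `C[C:1](=O)[OH:5]`, where C1 now bears the hydroxyl oxygen O5 beside the carbonyl oxygen. Barriers from the minimum at the reactant end of the path, in electronic energy, in the gas phase, on geometries optimised at B3LYP-D3(BJ)/def2-SVP. This step's barrier reads 62.7 kcal/mol at B3LYP-D3(BJ)/def2-SVP and 66.9 kcal/mol at ωB97M-V/def2-TZVP, a move by +4.2 kcal/mol. Of its class 343 steps are computed alike: for them that move has a median of +3.6 kcal/mol, and eight of ten lie between +0.9 kcal/mol and +6.6 kcal/mol: this step lies inside that span. For a next step computed alike expect the barrier at ωB97M-V/def2-TZVP within 3.0 kcal/mol of its barrier at B3LYP-D3(BJ)/def2-SVP plus the class's median: of the steps counted, eight of ten or more bear that out. With nothing added this step's barriers at B3LYP-D3(BJ)/def2-SVP and at ωB97M-V/def2-TZVP lie 4.2 kcal/mol apart; once the median is added the distance is 0.6 kcal/mol (the sum: 66.3 kcal/mol): within the allowance. The 343 steps counted include this step.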